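`Fc1ccccc1[C@@H:8]([CH3:6])[O:3][CH:7]=[O:1]>>Fc1ccccc1[CH:8]=[CH2:6].[O:3]=[CH:7][OH:1]`

`c1cc([C@H:8]([CH3:6])[O:3][CH:7]=[O:1])co1>>c1cc([CH:8]=[CH2:6])co1.[O:3]=[CH:7][OH:1]`

As drawn, from left to right, either reaction is an ester pyrolysis (syn elimination of an acid from a carboxylic or carbonic ester).

One change separates the two structures: the ring on C8. The 2-fluorophenyl member carries a benzene ring there, with fluorine on the ring carbon next to the one bonded to C8. The 3-furyl member carries a furan ring, a five-membered ring with one oxygen, joined to C8 through a ring carbon that is separated from that oxygen by one ring carbon. Each reactant is a formate ester of a secondary alcohol: C8 holds one hydrogen, the ring, the methyl carbon C6 and the ester oxygen O3, and O3 is bonded to the formyl carbon C7, which bears the carbonyl oxygen O1. The bond changes are the same in both members. H6-C6 breaks and H6-O1 forms, carrying H6 from C6 to O1. C8-O3 breaks in the same step. C6-C8 rises to a double bond, O3-C7 rises to a double bond, and C7-O1 drops to a single bond. At the transition state, the reacting atoms H6, C6, C8, O3, C7 and O1 form a ring of six atoms. The changed group sits directly on C8, one end of the breaking C8-O3 bond. Each member gives formic acid, built from O3, C7, O1 and H6, and an alkene with C6 as its methylene end and the ring still on C8.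

Gaps of 1.0 kcal/mol or less are left uncalled; the level B3LYP-D3(BJ)/def2-SVP and the gas phase hold for every barrier here; the geometries come from B3LYP-D3(BJ)/def2-SVP for both kinds of energy, the harmonic frequencies from the same level; the zero of both barriers is the reactant at its lowest located minimum; to get the zero-point-corrected energy, the harmonic vibrations' zero-point energy is added to the electronic energy.

The 2-fluorophenyl member comes to a barrier of 43.5 kcal/mol in electronic energy, the 3-furyl member to one of 42.0 kcal/mol; the 3-furyl member's is the lower by 1.5 kcal/mol.

In the zero-point-corrected energy the barrier is 39.0 kcal/mol for the 2-fluorophenyl member and 37.5 kcal/mol for the 3-furyl member, a gap of 1.5 kcal/mol with the 3-furyl member as the lower.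

The change from electronic energy to the zero-point-corrected energy moves the 2-fluorophenyl member's barrier by -4.5 kcal/mol and the 3-furyl member's by -4.5 kcal/mol; the gap, the 3-furyl member's barrier less the 2-fluorophenyl member's, stays at -1.5 kcal/mol: no move, to the tenth.

Across 157 counted pairs of 169 reactions in this class, the sizes of the moves have these medians: 4.6 kcal/mol for a barrier, 0.2 kcal/mol for a gap; for eight of ten gaps the move is 0.4 kcal/mol or less; where the gap is called in electronic energy, in 105 pairs, the order holds in the zero-point-corrected energy in 102, turns in none and is too close to call in 3; this pair is one of those counted.

When a further pair of the class is taken up, the estimate of the gap in the zero-point-corrected energy is the gap in electronic energy, to within 0.4 kcal/mol in eight cases of ten; a barrier by itself moves by 4.6 kcal/mol in the median, at least twice as far as a gap (0.2 kcal/mol); how true the harmonic treatment is lies outside these numbers.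

This pair's own move of the gap, 0.0 kcal/mol, lies within the 0.4 kcal/mol of eight in ten; the 3-furyl member has the lower barrier in electronic energy and in the zero-point-corrected energy alike: the order holds.

How often such an estimate holds was counted on some computed cases of the class; for further cases it may hold less often.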